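How high is the barrier for this step? Take the drawing first: `c1ccc([C@H]2[C@@H]3CCCC[C@]34O[C@@H]4[C:5]2=[O:1])cc1.[RuH2:3]<-1<-2(<-[NH:4](CC[P]2(C)C)CC[P]1(C)C)<-[C-]#[O+]>>c1ccc([C@H]2[C@@H]3CCCC[C@]34O[C@@H]4[C@H:5]2[O-:1])cc1.[RuH+:3]<-1<-2(<-[P](C)(C)CC[NH:4]1CC[P]2(C)C)<-[C-]#[O+]`. As drawn, the step is a hydride transfer from ruthenium to a carbonyl carbon, which gives an ion pair. In the drawing an arrow marks a bond for which the ligand gives both electrons. The structures and energies stem from OrbMol v2 (a neural network potential). At the start Ru3 holds carbon monoxide and an amine pincer with two dimethylphosphino arms. Ru3 also carries two hydrides, H3 among them, and N4 carries H4. The ketone carbon C5 sits in a five-membered ring that also bears an epoxide and a phenyl group. At the start the two molecules lie together as a single complex. This is one step of the cycle, from a complex taken as already formed. As drawn, C5-H3 forms while Ru3-H3 breaks.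

The forecaster was given the drawing, the kind of step, the method and a note on the starting form, but no number. The forecaster noted two hydrides opposite each other on the metal and reasoned that each weakens the other's hold, leaving H3 unusually hydridic. It judged that the electron-rich phosphino arms more than made up for what the carbon monoxide withdraws, and it expected H4 to reach O1, polarising the carbonyl and bringing C5 near H3. It took that hydrogen-bonded complex as the reference, leaving the cost of association outside the barrier. It judged the ketone a good acceptor, given the ring strain and the pull of the adjacent epoxide oxygen, and reasoned that the small groups on phosphorus left the approach open, which pointed to a low barrier. It reasoned that separating charge in the gas phase is costly, yet it expected the alkoxide to stay tied to the cation by the hydrogen bond from H4 and by electrostatic attraction. It weighed the relief of the hydride pair and the rehybridised ring carbon against the lost carbonyl pi bond, and it expected a slightly uphill step. It concluded that the saddle point lay early to central, with H3 only moderately moved from the metal and C5-H3 still long.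

Now the calculation. OrbMol v2 imitates ωB97M-V/def2-TZVPD, and a small network taught at this level on similar steps corrected its electronic energies. Zero-point energy is left out of the electronic energies, and a hydrogen moves in this step. Gas-phase electronic energy is meant, measured from the starting form. The step passes over a saddle point 5.8 kcal/mol above the start. The barrier is counted from a single conformer and arrangement of the partners, and a lower one is not ruled out. For the barrier the guess stood at 8.0 kcal/mol, 2.2 kcal/mol too high. The step ends 1.2 kcal/mol below its start, and the forecast of 3.0 kcal/mol for the end minus the start ended up 4.2 kcal/mol too high. At the top of the barrier C5-H3 reads 1.65 Å, and the forecast of 1.62 Å for C5-H3 at the saddle proved 0.03 Å too short. At the top of the barrier Ru3-H3 comes to 1.75 Å, and for Ru3-H3 in the transition structure the forecast came to 1.87 Å, 0.12 Å too long. O1···H4 reads 2.19 Å at the top of the barrier, and the angle N4-H4-O1 measures 143° at the top of the barrier. O1-C5 measures 1.24 Å at the top of the barrier, and the angle Ru3-H3-C5 measures 145° at the top of the barrier. N4-H4 is 1.02 Å at the top of the barrier, and Ru3-N4 is 2.19 Å at the top of the barrier. At the end H4 is still on N4 and holds O1, and the two ions lie together as a pair. It is not drawn, but at the end H3 is still held by Ru3 as well. Bond lengths at the start and the end are left out, as too few were checked.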